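`C[C:4](=O)[N:6](C)/[CH:7]=[N:8]/c1ccoc1`

Start with the left-hand structure as drawn. An acetyl group sits on N6, and the same nitrogen carries a methyl group. N6 is joined to C7, C7 has a double bond to N8, and N8 bears a furan ring. The step reads `C[C:4](=O)[N:6](C)/[CH:7]=[N:8]/c1ccoc1>>C[C:4](=O)[N:8](c1ccoc1)/[CH:7]=[N:6]/C`.

The step drawn here, read from left to right, is a 1,3-shift of an acyl group between the two nitrogens of an amidine.

The acetyl carbon C4 moves from one nitrogen to the other: C4-N8 forms and C4-N6 breaks. In the same step, N6-C7 rises to a double bond and C7-N8 drops to a single bond.

The forecaster pictured a ring through C4, N6, C7 and N8 at the top of the climb. The forecaster reasoned that the amidine would have to twist to let N8 reach C4, and it argued that this twist would cost the amide stabilisation of the reactant. It thought that the furan ring would weaken N8 as a nucleophile. It reasoned that the methyl group on N6 would keep the C4-N6 bond strong. At the far end of the step, the furan ring on N8 should compete with the carbonyl for the nitrogen lone pair. The forecaster argued that the reactant would gain from the furan ring extending conjugation across the amidine. The product should therefore lie above the reactant.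

Before any figure, a word on the bookkeeping: unless something else is named, an energy here is an electronic energy at ωB97M-V/def2-TZVP on geometries from B3LYP-D3(BJ)/def2-SVP in the gas phase, and a barrier is counted from the reactant at its lowest located minimum. The calculation gives a barrier of 41.5 kcal/mol in electronic energy above the reactant at its lowest located minimum at ωB97M-V/def2-TZVP//B3LYP-D3(BJ)/def2-SVP in the gas phase. The blind forecast of 34.0 kcal/mol for the barrier in electronic energy above the reactant at its lowest located minimum at ωB97M-V/def2-TZVP//B3LYP-D3(BJ)/def2-SVP in the gas phase was 7.5 kcal/mol too low.

A bare electronic energy treats the atoms as standing still, and zero-point energy is the vibrational energy that a molecule keeps even at absolute zero. Counting that term, the saddle point stands at a barrier of 39.5 kcal/mol in electronic energy with zero-point energy above the reactant at its lowest located minimum at ωB97M-V/def2-TZVP//B3LYP-D3(BJ)/def2-SVP in the gas phase. Next comes a barrier of 39.5 kcal/mol in enthalpy above the reactant at its lowest located minimum at ωB97M-V/def2-TZVP//B3LYP-D3(BJ)/def2-SVP in the gas phase. The free energy appears as a barrier of 39.5 kcal/mol in free energy (harmonic, 1 atm) above the reactant at its lowest located minimum at ωB97M-V/def2-TZVP//B3LYP-D3(BJ)/def2-SVP in the gas phase. Handling the low modes differently gives a barrier of 39.6 kcal/mol in free energy (low modes after Grimme, 1 atm) above the reactant at its lowest located minimum at ωB97M-V/def2-TZVP//B3LYP-D3(BJ)/def2-SVP in the gas phase. A change of standard state gives a barrier of 39.5 kcal/mol in free energy (harmonic, 1 M) above the reactant at its lowest located minimum at ωB97M-V/def2-TZVP//B3LYP-D3(BJ)/def2-SVP in the gas phase. That standard state with the Grimme treatment gives a barrier of 39.6 kcal/mol in free energy (low modes after Grimme, 1 M) above the reactant at its lowest located minimum at ωB97M-V/def2-TZVP//B3LYP-D3(BJ)/def2-SVP in the gas phase.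

The count can also begin somewhere else. Taken from the path's own reactant end, the climb comes out as a barrier of 38.4 kcal/mol in electronic energy above the minimum at the reactant end of the path at ωB97M-V/def2-TZVP//B3LYP-D3(BJ)/def2-SVP in the gas phase.

Now for where the step leads. The step shows a reaction energy of 4.3 kcal/mol in electronic energy between the minima at the two ends of the path at ωB97M-V/def2-TZVP//B3LYP-D3(BJ)/def2-SVP in the gas phase. It also shows a reaction energy of 5.5 kcal/mol in electronic energy between the minima at the two ends of the path at B3LYP-D3(BJ)/def2-SVP in the gas phase. The two sides show a reaction energy of 3.9 kcal/mol in electronic energy between the separate, relaxed molecules of the two sides at ωB97M-V/def2-TZVP//B3LYP-D3(BJ)/def2-SVP in the gas phase. The blind forecast of 3.0 kcal/mol for the reaction energy in electronic energy between the separate, relaxed molecules of the two sides at ωB97M-V/def2-TZVP//B3LYP-D3(BJ)/def2-SVP in the gas phase was 0.9 kcal/mol too low, which counts as a hit.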